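The forecaster saw the structures, the bonds that change, the level and the medium; it saw no number of the calculation. The reaction is drawn as `C[CH:1]=[CH2:5].C[C:8](O)([OH:4])[CH2:3]O>>C[C:8](O)=[O:4].C[CH:1]([CH3:5])[CH2:3]O`. Partner A is `C[C:8](O)([OH:4])[CH2:3]O`, which bears H4, C3, O4 and C8, and partner B is `[CH2:5]=[CH:1]C`, which bears C1 and C5.

What do the drawn structures hold? In partner A, C8 carries a methyl group, two hydroxyl groups and the carbon C3, which bears a hydroxyl group of its own. One of the hydroxyl groups on C8 is O4 with its H4. In partner B, C1 carries a methyl group and is double-bonded to the terminal carbon C5. C5-H4 and C1-C3 form, H4-O4 and C3-C8 break, C8-O4 rises to a double bond and C1-C5 drops to a single bond. The reacting atoms form a ring of six atoms.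

How high should the barrier be? The forecaster reasoned that this would be a concerted group transfer in which a carbon migrates in place of a hydrogen. It argued that a carbon-carbon sigma bond would be much harder to break in such an array than a carbon-hydrogen bond, because the migrating carbon could use no spherical orbital to bridge two centres. It expected poor and directional overlap at C3. The forecaster assumed that partner B would offer no polarisation to help. It expected the second hydroxyl on C8 to stabilise the developing carbonyl. The forecaster concluded that the pull of the new carbonyl group would not remove these costs.

What should the saddle point look like? The forecaster pictured the forming C1-C3 bond at a distance typical of a partially formed carbon-carbon bond in a cyclic transition state. It expected the H4-O4 bond to be stretched, with the hydrogen roughly midway between O4 and C5. The forecaster thought that a release of energy would hold the heavy-atom changes somewhat before the midpoint. It judged the carbon-carbon bond formation to be the hardest event. The forecaster concluded that the transition state would be central.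

What does the climb come to? Barriers are counted from the complex of the two partners; unless something else is named they are given in electronic energy, in the gas phase, at ωB97M-V/def2-TZVP//B3LYP-D3(BJ)/def2-SVP. The barrier in electronic energy above the complex of the two partners in the gas phase, always with the saddle point and the minima on both sides as optimised at B3LYP-D3(BJ)/def2-SVP, comes to 75.6 kcal/mol at B3LYP-D3(BJ)/def2-SVP, 87.7 kcal/mol at M06-2X/def2-TZVP and 87.4 kcal/mol at ωB97M-V/def2-TZVP. The blind forecast of 46.0 kcal/mol for the barrier in electronic energy above the complex of the two partners at ωB97M-V/def2-TZVP//B3LYP-D3(BJ)/def2-SVP in the gas phase lies 41.4 kcal/mol under the calculated value.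

Next come the distances. The optimised saddle point has C1-C3 measuring 2.50 Å at the transition state, against C1-C3 measuring 1.53 Å at the product end of the path. The blind forecast of 2.20 Å for C1-C3 at the transition state is 0.30 Å shorter than the calculated value. The oxygen-hydrogen bond starts with H4-O4 measuring 0.97 Å at the reactant end of the path and reaches H4-O4 measuring 1.51 Å at the transition state. The forecast of 1.25 Å for H4-O4 is 0.26 Å shorter than the calculated value. For the other two bonds, the structure has C5-H4 measuring 1.20 Å and C3-C8 measuring 2.09 Å.

Which way does charge run between the partners? The bond orders are of Wiberg's kind, in the IAO basis and the charges are IAO charges, at B3LYP-D3(BJ)/def2-SVP. Partner B has given up 0.13 e of charge at the transition state, and partner A has taken up 0.13 e of charge at the transition state. C1 starts with a charge of -0.10 e on C1 at the reactant end of the path and stands at a charge of 0.04 e on C1 at the transition state. C3 starts with a charge of -0.04 e on C3 at the reactant end of the path and stands at a charge of -0.16 e on C3 at the transition state. For the frontier orbitals of the two partners, the gap from the HOMO of partner B to the LUMO of partner A at B3LYP-D3(BJ)/def2-SVP, 8.1 eV, is larger than the gap from the HOMO of partner A to the LUMO of partner B at B3LYP-D3(BJ)/def2-SVP, 7.7 eV.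

Does the path pause, and in what sequence do the bonds move? The path runs in one stage. Along the path H4-O4 and C5-H4 change together, and along the path H4-O4 changes before C1-C3.

How far has each bond come at the saddle point? C5-H4 has made 67% of its change in bond order at the transition state, and H4-O4 has made 73% of its change in bond order. C1-C3 has made 29% of its change in bond order, and C3-C8 has made 48% of its change in bond order. The four forming and breaking bonds have made 54% of their change in bond order on average. The blind forecast that the transition state would be central holds: the transition state is central.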